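The step as drawn comes first: `[C@H]1(COC(=O)N1)Cc1ccc(Nc2scc(n2)-c2c(oc([c:6]c2=O)OC[CH:4]=[CH2:2])O)cc1>>[C@@H]1(Cc2ccc(Nc3scc(n3)-c3c([c:6]4[CH2:2][CH:4]COc4oc3O)=O)cc2)COC(=O)N1`. In the reactant C6 carries the unpaired electron. One ring neighbour of C6 bears the allyl ether oxygen, and the other is the carbonyl carbon. C4 and C2 are the two alkene carbons of the allyl group, and C2 is its terminal methylene. What happens here is a closure of a six-membered ring by an aryl radical onto an allyl group. Which bonds have to change? C2-C6 forms, and C2-C4 turns into a single bond, which leaves the unpaired electron on C4 in the product.

What can be said before any number is known? The forecaster reasoned that a vinyl-type radical at C6 should add readily to the terminal methylene. The forecaster expected the tether to add a penalty to the barrier of an open addition, since the three-atom link would have to bring the alkene terminus over the radical orbital. The forecaster judged that the climb should lie somewhat above that of the open addition. It concluded that the strongly exothermic closure should have an early transition state with a long forming bond. The forecaster assumed that the tether should hardly shorten that bond.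

Now the geometry has to be checked. How far apart are the two reacting carbons at the transition state? The calculation returns C2-C6 at 2.35 Å in the transition structure. The forecast of 2.28 Å for C2-C6 proved 0.07 Å too short. What about the alkene bond? The optimised structures give C2-C4 of length 1.32 Å at the start of the path, C2-C4 measuring 1.34 Å at the saddle and C2-C4 measuring 1.48 Å at the product end of the path. And the new bond, once the ring is closed? The product shows C2-C6 measuring 1.50 Å at the path's end.

How high is the climb? Energies are gas-phase electronic energy, measured from the reactant-side minimum. Behind both energies and geometries stands the neural network potential OrbMol v2. For this ring closure the computation gives a barrier of 3.9 kcal/mol. The blind guess of 7.5 kcal/mol for the barrier proved 3.6 kcal/mol too high. One question remains: where does the step finish? The closure comes with a reaction energy of -44.0 kcal/mol from the first minimum to the last. The path began from a single starting conformer. The potential was trained to match ωB97M-V with def2-TZVPD.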